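I start from the drawing: `CCC[C:1]1=[CH:12][CH2:9][CH2:4][CH:8]=[C:13]1C.Cl[C:10]#[CH:5]>>CCC[c:1]1[cH:12][cH:9][cH:4][cH:8][c:13]1C.Cl[CH:10]=[CH2:5]`.

The ring on the left has six carbons. C1 carries a propyl group and C13 a methyl group, and these two carbons are bonded to each other. C1-C12 is drawn double, and so is C8-C13. C9 and C4 are neighbouring methylene carbons, with C12 next to C9 and C8 next to C4. H9 sits on C9 and H4 sits on C4. The small molecule has chlorine on C10 and a hydrogen on C5, and C5-C10 is drawn triple.

The step drawn here, read from left to right, is a transfer of two hydrogens from a cyclohexadiene to an alkyne, drawn as one step.

Partner A is `CCC[C:1]1=[CH:12][CH2:9][CH2:4][CH:8]=[C:13]1C`, which bears C1, C4, H9, H4, C8, C9, C12 and C13, and partner B is `[CH:5]#[C:10]Cl`, which bears C5 and C10.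

I list the changes. H9-C5 and H4-C10 form. H9-C9 and C4-H4 break. So H9 lands on the carbon with the hydrogen, H4 lands on the carbon with the chlorine, and the ring on the right is a benzene ring.

What is open? Do the two hydrogens move in one stage? How far has each bond come at the saddle point? Which partner gives electrons? How high is the barrier?

I go to the saddle point. The optimised structure has H9-C5 at 1.58 Å and H4-C10 at 1.52 Å and H9-C9 at 1.23 Å and C4-H4 at 1.23 Å at the transition state. Where did the breaking bonds start? The path opens with H9-C9 at 1.10 Å at the reactant end of the path and C4-H4 at 1.11 Å.

Next I want progress, so I fix my measure. By bond order is meant the Wiberg bond order in the IAO basis, by charge the IAO charge, at B3LYP-D3(BJ)/def2-SVP. The bond order of H9-C5 at the transition state, 0.26, and that of H4-C10, 0.29, are about the same, and the bond order of H9-C9 at the transition state, 0.65, and that of C4-H4, 0.63, are about the same. Is the ring moving with the hydrogens? I read C9-C4 with a bond order of 1.09 at the transition state and C13-C1 with a bond order of 1.12.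

Where does the saddle point lie between the two ends? On average the four forming and breaking bonds stand at 31% of their change in bond order, and the saddle point is early. I note a synchronicity of 0.97 at the transition state.

Now the question of stages. The path runs in one stage. Along the path C4-H4 and H9-C9 change together, and along the path H4-C10 and H9-C5 change together.

Which partner gives electrons? Partner A has given up 0.16 e of charge at the transition state, and partner B has taken up 0.16 e of charge at the transition state.

I turn to energies. Unless the sentence names something else, read every energy as free energy (low modes after Grimme, 1 M) at ωB97M-V/def2-TZVP on geometries from B3LYP-D3(BJ)/def2-SVP in the gas phase and every barrier as measured from the complex of the two partners. What does it cost to bend each partner into shape? The electronic distortion energy of partner A at B3LYP-D3(BJ)/def2-SVP in the gas phase, 20.8 kcal/mol, is larger than that of partner B, 15.3 kcal/mol. And between the two bent partners? The pair shows an electronic interaction energy of -14.2 kcal/mol between the two distorted partners at the transition state at B3LYP-D3(BJ)/def2-SVP in the gas phase.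

How high is the climb? The calculation finds a barrier of 34.4 kcal/mol in free energy (low modes after Grimme, 1 M) above the complex of the two partners at ωB97M-V/def2-TZVP//B3LYP-D3(BJ)/def2-SVP in the gas phase.

Where does the step end? In the calculation it ends with a reaction energy that comes to -57.9 kcal/mol in free energy (low modes after Grimme, 1 M) between the minima at the two ends of the path at ωB97M-V/def2-TZVP//B3LYP-D3(BJ)/def2-SVP in the gas phase.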